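Student: What can I read off the structures of this step, starting with the groups at the reacting atoms?

Tutor: Let us take the drawing slowly, atom by atom: `C1C[C:9](=[O+:4][O-:7])C1.COCCC[SH:6]>>COCCC[S:6][C:9]1([O:4][OH:7])CCC1`.

The step drawn here, read from left to right, is an addition of the S-H bond of a single thiol molecule across a carbonyl oxide, computed in the gas phase.

On the left stands the carbonyl oxide, which contains a four-membered ring of carbon atoms. C9 belongs to that ring and has a methylene group on each side. C9 carries a double bond to O4, which bears the formal positive charge, and O4 is bonded to the terminal O7, which bears the formal negative charge. Beside it stands the thiol. Its S6 carries H6 on one side and, on the other, a chain of three methylene groups that ends in a methoxy group. On the right stands one molecule, the adduct of the two. In it, C9-S6 is a new bond and O7-H6 is a new bond, while S6-H6 is lost. H6 passes from S6 to O7. C9-O4 drops to a single bond, and both formal charges are gone. C9 now carries four single bonds and no hydrogen: one to S6, one to O4 and two to its ring neighbours. O4, O7 and H6 form a hydroperoxy group on C9.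

A reaction energy is the difference between the separate, relaxed molecules of the two sides; all energies are electronic energies in the gas phase; one set of geometries, optimised at B3LYP-D3(BJ)/def2-SVP, serves both levels.

This step's reaction energy is -50.2 kcal/mol at M06-2X/def2-TZVP and -49.6 kcal/mol at ωB97M-V/def2-TZVP, a shift of +0.6 kcal/mol.

For this class (92 counted steps), the median shift is +0.9 kcal/mol and eight of ten fall between +0.7 kcal/mol and +1.2 kcal/mol; among those counted, this step lies under that span.

As to a further step of the class, the reaction energy at ωB97M-V/def2-TZVP is estimated as the one at M06-2X/def2-TZVP plus 0.9 kcal/mol, give or take 0.3 kcal/mol, as far as that span reaches from the median; such a margin covers the move from one level to the other and says nothing of the error left at the second.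

This step by the rule: -50.2 kcal/mol plus 0.9 kcal/mol comes to -49.3 kcal/mol; at ωB97M-V/def2-TZVP the calculation gives -49.6 kcal/mol, 0.3 kcal/mol away, inside the margin; the rule aside, 0.6 kcal/mol separates the value at M06-2X/def2-TZVP from the value at ωB97M-V/def2-TZVP; since the margin is the span's longer side, a step beyond the end nearer the median can still lie inside it.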